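I start with what is drawn. The azide `C=C[N:2]=[N+:9]=[N-:6]` carries a vinyl group on N2. N9 sits in the middle of the chain, and N6 is the terminal nitrogen with no substituent. The alkyne `C[C:1]#[C:5]c1ccco1` has a methyl group on C1. On C5 it has a furan ring, attached through the ring carbon next to the oxygen. So the two alkyne carbons differ, and the two ends of the azide differ as well.

That gives a fork. Each azide end can meet either alkyne carbon, and each choice fixes the other. Path 1 makes N2-C1 and N6-C5:

`C=C[N:2]=[N+:9]=[N-:6].C[C:1]#[C:5]c1ccco1>>C=C[n:2]1[n:9][n:6][c:5](-c2ccco2)[c:1]1C`

Path 2 makes N2-C5 and N6-C1:

`C=C[N:2]=[N+:9]=[N-:6].C[C:1]#[C:5]c1ccco1>>C=C[n:2]1[n:9][n:6][c:1](C)[c:5]1-c1ccco1`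

I count two new bonds on each path. N2, N9 and N6 stay linked and go into the new ring. C1 and C5 stay bonded and go into it too. The product ring has five atoms, three nitrogens and two carbons. In the product of path 1, the methyl group on C1 stands beside the vinyl group on N2, and the furan ring on C5 stands beside N6. In the product of path 2, the furan ring on C5 stands beside the vinyl group on N2, and the methyl group on C1 stands beside N6. The atoms are the same. Only the placing of the groups differs.

Before any number, I set down what a forecaster reasoned from these structures. The forecaster reasoned that the furan ring would push electron density along the triple bond toward C1. It reasoned that C5 would best bear a lack of electrons by sharing it with the ring. It mistook N2 for the electrophilic end of the azide and N6 for the nucleophilic end, though in an azide the substituted nitrogen is the nucleophilic end and the terminal nitrogen is the electrophilic one. The forecaster expected that path 1 would pair N2 with C1 and N6 with C5. From that mistaken polarity, it expected that path 2 would lose the strongest orbital interaction. It expected that the furan ring on path 2 would have less room beside the vinyl group than beside N6. The forecaster expected that path 1 would have the lower barrier.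

The level is ωB97M-V/def2-TZVP//B3LYP-D3(BJ)/def2-SVP in the gas phase, the energies are given in electronic energy and a barrier is counted from the separated molecules, unless something else is named. The blind forecast that path 1 would have the lower barrier does not hold: the barrier in electronic energy above the separated molecules at ωB97M-V/def2-TZVP//B3LYP-D3(BJ)/def2-SVP in the gas phase on path 2, 21.1 kcal/mol, and that on path 1, 20.4 kcal/mol, are about the same.

I put the two barriers side by side and commit to what they allow. The barrier in electronic energy above the separated molecules at ωB97M-V/def2-TZVP//B3LYP-D3(BJ)/def2-SVP in the gas phase of path 1 and that of path 2 lie 0.7 kcal/mol apart, which counts as about the same. Path 1 and path 2 lie too close to name a winner.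

Now I walk up to the saddle points. On path 1 the reacting atoms form a ring of five atoms there. Charges are IAO charges and bond orders are Wiberg bond orders in the IAO basis, at B3LYP-D3(BJ)/def2-SVP. The transition state is early in both paths.

How far has each new bond come? I take path 1. N2-C1 has made 20% of its change in bond order at the transition state of path 1, and N6-C5 has made 22% of its change in bond order. At the transition state of path 1, N6-C5 and N2-C1 are about equally far along.

I take path 2 in the same way. N2-C5 has made 20% of its change in bond order at the transition state of path 2, and N6-C1 has made 24% of its change in bond order. At the transition state of path 2, N6-C1 and N2-C5 are about equally far along.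

Next come the charges, starting at the azide ends. The two paths are about the same in the charge on N2 and the charge on N6, all at the transition state.

I move to the alkyne carbons, where the two paths can be set apart atom by atom. Path 1 shows 0.02 e on C1 at the transition state of path 1 and -0.09 e on C5. Path 2 shows -0.02 e on C1 at the transition state of path 2 and -0.04 e on C5.

Now I go to the far end of each path. Path 1 ends in `C=Cn1nnc(-c2ccco2)c1C`, and path 2 ends in `C=Cn1nnc(C)c1-c1ccco1`. The reaction energy in electronic energy between the separate, relaxed molecules of the two sides at ωB97M-V/def2-TZVP//B3LYP-D3(BJ)/def2-SVP in the gas phase on path 2, -70.0 kcal/mol, is higher than that on path 1, -72.0 kcal/mol.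

One last check on the barriers remains. The barrier in electronic energy above the separated molecules at B3LYP-D3(BJ)/def2-SVP in the gas phase on path 2, 14.4 kcal/mol, and that on path 1, 14.3 kcal/mol, are about the same.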